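`Br/[CH:1]=[CH:9]/[CH:2]=[CH2:5].C[C:7]#[C:8]C#N>>C[C:7]1=[C:8](C#N)[C@H:1](Br)[CH:9]=[CH:2][CH2:5]1`

`C/[CH:1]=[CH:9]/[CH:2]=[CH2:5].C[C:7]#[C:8]C#N>>C[C@@H:1]1[CH:9]=[CH:2][CH2:5][C:7](C)=[C:8]1C#N`

As drawn, from left to right, either reaction is a Diels-Alder reaction with an alkyne as the dienophile.

Same in both: the alkyne, with a methyl group on C7 and a cyano group on C8, and the four-carbon diene chain C1, C9, C2, C5, drawn with double bonds at C1-C9 and C2-C5 and with C5 as a bare methylene end. The bond changes are also shared. Two new bonds form, C5-C7 and C1-C8, each joining a diene end to an alkyne carbon. No bond breaks as drawn. C5-C2 drops to a single bond, and so does C9-C1. C2-C9 rises to a double bond. C7-C8 drops to a double bond.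

The one group that changes stands on C1: a bromine atom in the bromo member, a methyl group in the methyl member. It sits directly on a reacting atom, a diene end that takes on the new bond to C8.

Each product is a six-membered carbon ring, running C1, C9, C2, C5, C7, C8, with ring double bonds at C7-C8 and C2-C9. C5 is a ring methylene, C7 carries its methyl group and C8 its cyano group. C1 is a stereocentre holding hydrogen and the varied group.

At 1.0 kcal/mol or less a gap counts as too close to call; all barriers here are electronic energies from one level, B3LYP-D3(BJ)/def2-SVP; either member's barrier starts from the separated molecules; the geometries come from the gas phase for both media.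

In the gas phase one finds a barrier of 17.4 kcal/mol for the bromo member and of 14.8 kcal/mol for the methyl member, a gap of 2.6 kcal/mol with the methyl member as the lower.

The bromo member's barrier stands at 16.7 kcal/mol and the methyl member's at 15.0 kcal/mol in a conductor-like polarizable continuum model of acetonitrile; the gap is 1.7 kcal/mol, and the lower barrier is the methyl member's.

With the change of medium the bromo member's barrier moves by -0.7 kcal/mol and the methyl member's by +0.2 kcal/mol: the gap (the methyl member's barrier less the bromo member's) goes from -2.6 kcal/mol to -1.7 kcal/mol and so moves by 0.9 kcal/mol.

For the 195 pairs counted in this class, which 214 reactions make up, 0.7 kcal/mol is the median size of a barrier's move and 0.5 kcal/mol that of a gap's; eight of ten gaps move by 0.9 kcal/mol or less; the order that is called in the gas phase, in 122 pairs, stands in the conductor-like model of acetonitrile in 108, is turned round in none and is too close to call in 14; this pair is one of those counted.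

Should a further pair of this class come up, the gap in the gas phase stands for the gap in the conductor-like model of acetonitrile, give or take 0.9 kcal/mol in eight cases of ten; a single barrier moves further, though by less than twice as much: 0.7 kcal/mol in the median against 0.5 kcal/mol; the 0.9 kcal/mol comes from the spread of the gaps' moves and says nothing of the error of the continuum model.

With 0.9 kcal/mol, the move of this pair's gap lies within the allowance of 0.9 kcal/mol; the order of the two holds, with the methyl member the lower in the gas phase as in the conductor-like model of acetonitrile.

How often such an estimate holds was counted on some computed cases of the class; for further cases it may hold less often.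

B3LYP-D3(BJ)/def2-SVP puts the gas-phase barriers too low: on the same geometries ωB97M-V/def2-TZVP gives 24.2 kcal/mol for the bromo member and 22.1 kcal/mol for the methyl member.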